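`C=[C:3]([C:6](N)=O)/[C:1](O)=[CH:5]\C`

C6-C5 has to be made and C6-C3 has to be broken in `C=[C:3]([C:6](N)=O)/[C:1](O)=[CH:5]\C>>C=[C:3]=[C:1](O)[C@@H:5](C)[C:6](N)=O`. What is called its class here: steps of two public data sets, computed anew, whose bonds form, break and change in order between the same elements and in the same pattern as this one's.

The reactant, `C=[C:3]([C:6](N)=O)/[C:1](O)=[CH:5]\C`, is an open-chain diene. Its carbon chain runs from a terminal methylene group through C3 and C1 to C5, and a methyl group ends the chain at C5. C3 holds the methylene group by a double bond, and it holds C1 and the amide carbon C6 by single bonds. C1 bears a hydroxyl group and shares the other double bond of the diene with C5, which also carries one hydrogen. C6 is the carbonyl carbon of a primary amide group and in the reactant is bonded to C3 alone among the reacting atoms.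

The step exchanges the partner of C6: C6-C3 breaks and C6-C5 forms, between the two atoms that flank C1. In the same step C1-C3 rises to a double bond and C1-C5 drops to a single bond. The double bond to the methylene group stays in place, as do the hydroxyl group on C1 and the methyl group and hydrogen on C5. The amide group keeps its nitrogen and oxygen.

The product, `C=[C:3]=[C:1](O)[C@@H:5](C)[C:6](N)=O`, is a hydroxy-substituted allene: C3 now stands between two double bonds, and C5 is a stereocentre that bears the amide group. At the saddle point between these two structures, the reacting atoms C1, C3, C5 and C6 form a ring of four atoms.

On geometries from B3LYP-D3(BJ)/def2-SVP throughout: electronic energies in the gas phase, with barriers from the minimum at the reactant end of the path. At M06-2X/def2-TZVP this step's barrier is 82.8 kcal/mol, at ωB97M-V/def2-TZVP 80.5 kcal/mol: a move by -2.3 kcal/mol. The 808 steps of its class computed alike show +0.4 kcal/mol in the median for that change, eight of ten between -1.1 kcal/mol and +2.2 kcal/mol: this step lies under the lower end of that span. The class's median move, +0.4 kcal/mol, is small: what counts on a next step of this class computed alike is the allowance: the barrier at M06-2X/def2-TZVP with the median added came within 1.8 kcal/mol of the barrier at ωB97M-V/def2-TZVP in eight of ten or more of these steps. This step's own sum, 83.2 kcal/mol, misses its barrier at ωB97M-V/def2-TZVP by 2.7 kcal/mol: more than the allowance; with nothing added the two barriers lie 2.3 kcal/mol apart; this step is itself among the 808 steps counted.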